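Every bond stays in place on both sides of this step, and start and end share one drawing: `[NH:5]([c:3]1ccccc1)[C:2]([N:1]1[CH2:6]c2c([CH2:4]1)[nH]nc2NC(c1ccc(N2CCN(C)CC2)cc1)=O)=[O:7]`. No bond forms or breaks: this is a turn around the carbon-nitrogen bond of a urea. The turning bond is C2-N1, which joins the carbonyl carbon C2 to the ring nitrogen N1. The origin of the energies and structures is a neural network potential, OrbMol v2. C2 also carries O7 and N5, and N5 bears a hydrogen and a phenyl ring through C3. N1 sits in a five-membered ring between the methylene carbons C4 and C6. That ring is fused to a pyrazole, which carries an amide leading to a benzene ring and a methylpiperazine. C6 is attached to the pyrazole carbon next to the amide-bearing carbon, and C4 to the one next to the ring nitrogen that bears hydrogen, which makes the two sides of N1 distinct. Which methylene faces O7 at each end? Does N1 keep its shape on the way up, and what happens to C2-N1 and to its neighbour C2-N5? C4 and C6 trade places: C4 is on the side of O7 in the starting form, C6 in the final form. The torsion O7-C2-N1-C6 is about 180° in the starting form, 57° at the top of the barrier and about 0° in the final form. At the top of the barrier the torsion O7-C2-N1-C4 comes to -68°; it is about 0° in the starting form and about -170° in the final form. At the top of the barrier both groups on N1 lean toward O7, one on each face of the carbonyl plane. C2-N1 runs from 1.36 Å through 1.44 Å at the top of the barrier to 1.37 Å. The total of the bond angles around N1 goes from 360° in the starting form to about 335° at the top of the barrier and to 359° in the final form. At the top of the barrier C2-N5 comes to 1.36 Å; it is 1.38 Å in the starting form and 1.39 Å in the final form. In the starting form C2-O7 is 1.22 Å, at the top of the barrier 1.21 Å, in the final form 1.22 Å. The departure from flat about C2-N5 stays at about 0° throughout. The potential stands in for ωB97M-V/def2-TZVPD. The energies of the three points complete the answer. The measure is gas-phase electronic energy, from the starting minimum. The forward turn costs an 11.8 kcal/mol barrier. The path was traced from one initial conformer. The second minimum sits 3.3 kcal/mol above the first, and the same saddle point presents a barrier of 8.5 kcal/mol for the way back. Only one of the two paths over the top was computed.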